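At the reactant end of the path, the azide and the alkene are still two separate molecules, each with all its bonds as drawn, and the reaction that joins them is `Fc1cccc([N:3]=[N+:9]=[N-:7])c1.C[C:1](CC#N)=[CH2:5]>>C[C@:1]1(CC#N)[N:3](c2cccc(F)c2)[N:9]=[N:7][CH2:5]1`.

As drawn, from left to right, this step is a 1,3-dipolar cycloaddition of an azide to an alkene.

Read the azide from its aromatic end. N3 is bonded to the ring, which bears a fluorine atom in the meta position, and from N3 the chain runs through N9, the atom with the formal positive charge, to N7, the atom with the formal negative charge. The alkene has C1 and C5 joined by its double bond. C1 bears a methyl group and a cyanomethyl group, while C5 is a methylene end. Two bonds form in this step: N3-C1 and N7-C5. They join the two molecules into a ring of five atoms, N3, N9, N7, C5 and C1, a ring drawn with a double bond between N9 and N7. C1-C5 drops to a single bond, and N3-N9 drops to a single bond. The drawn product then has C1 bonded to four different groups: N3, C5, the methyl group and the cyanomethyl group.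

To follow these changes along the path, two conventions are needed. The setting, unless another is named: electronic energy, B3LYP-D3(BJ)/def2-SVP, the gas phase, with a barrier measured from the complex of the two partners. By bond order is meant the Wiberg bond order in the IAO basis, by charge the IAO charge.

The pairs to watch are N3 with C1 and N7 with C5, at the reactant side of the stretch. At 2% of the stretch of the path in which the bonds change, the electronic energy at B3LYP-D3(BJ)/def2-SVP in the gas phase is 11.6 kcal/mol above the complex of the two partners, with N3-C1 at 2.57 Å (bond order 0.05), N7-C5 at 2.54 Å (0.06).

Where on the path does the transition state lie? The transition state comes at 43% of the stretch of the path in which the bonds change. How high does it stand? In the calculation it carries a 21.6 kcal/mol barrier at B3LYP-D3(BJ)/def2-SVP in the gas phase, in electronic energy, above the complex of the two partners. Beside it stands a 26.7 kcal/mol barrier at ωB97M-V/def2-TZVP//B3LYP-D3(BJ)/def2-SVP in the gas phase, in electronic energy, above the complex of the two partners.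

How far have the bond changes come at that point? Judged by how far the bond changes have come at the transition state, 36% on average (under 40% early, over 60% late), the transition state is early; the per cent of the stretch says where it lies on the way, which is another measure. The path runs in one stage.

Turn now to the product side of the stretch and to the same two pairs, N3 with C1 and N7 with C5. At 98% of the stretch of the path in which the bonds change, the electronic energy at B3LYP-D3(BJ)/def2-SVP in the gas phase is 7.8 kcal/mol below the complex of the two partners, with N3-C1 at 1.64 Å (bond order 0.85), N7-C5 at 1.50 Å (0.98).

The point at 98% of that stretch is not the path's end: its energy stands 7.7 kcal/mol above the minimum at the product end of the path. The calculation gives a reaction energy of -15.5 kcal/mol at B3LYP-D3(BJ)/def2-SVP in the gas phase, in electronic energy, between the minima at the two ends of the path.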